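`F[C+]([CH:4]=[CH2:8])[CH:1]=[CH2:5]>>FC1=[CH:1][CH2:5][CH2:8][CH+:4]1`

`Fc1ccc([C+]([CH:4]=[CH2:8])[CH:1]=[CH2:5])cc1>>Fc1ccc(C2=[CH:1][CH2:5][CH2:8][CH+:4]2)cc1`

As drawn, from left to right, either reaction is a 4 pi electrocyclic ring closure of a pentadienyl cation.

Same in the fluoro member and the 4-fluorophenyl member: the reacting skeleton. Each reactant is a cation whose unlabelled central carbon carries the formal positive charge and two vinyl arms, one made of C1 and C5, the other of C4 and C8. C5 and C8 are the methylene ends of those arms. Those two ends join: C8-C5 is the new bond. In the same step, C1-C5 drops to a single bond and C8-C4 drops to a single bond. No bond breaks outright as drawn. Each product holds a five-membered carbon ring. Going round it: the central carbon, C1, C5, C8, C4, and back to the central carbon. As drawn, C1 is double-bonded to the central carbon, and C4 now carries the formal positive charge.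

The changed group is the third substituent on the central carbon. In the fluoro member, that is a fluorine atom bonded directly to it. In the 4-fluorophenyl member, it is a phenyl ring attached through one ring carbon, with fluorine para to that attachment. Either way, the group sits next to C1 and C4, two bonds from C5 and C8, and stays on that carbon in the product.

No lower barrier is named where the two lie within 1.0 kcal/mol; the barriers are given at B3LYP-D3(BJ)/def2-SVP, in the gas phase, all of them; the zero of both barriers is the reactant at its lowest located minimum; the geometries come from B3LYP-D3(BJ)/def2-SVP for both kinds of energy, the harmonic frequencies from the same level; the free energies are for 298.15 K, each molecule taken as an ideal gas at 1 atm. The fluoro member comes to a barrier of 18.7 kcal/mol in electronic energy, the 4-fluorophenyl member to one of 14.9 kcal/mol; the 4-fluorophenyl member's is the lower by 3.8 kcal/mol. For the fluoro member the barrier in free energy is 18.9 kcal/mol, for the 4-fluorophenyl member it is 14.8 kcal/mol; the gap is 4.1 kcal/mol, and the lower barrier is the 4-fluorophenyl member's. Going from electronic energy to free energy, the barrier of the fluoro member moves by +0.2 kcal/mol, that of the 4-fluorophenyl member by -0.1 kcal/mol; the gap, the 4-fluorophenyl member's barrier less the fluoro member's, goes from -3.8 kcal/mol to -4.1 kcal/mol: a move of 0.3 kcal/mol. Over 72 counted pairs, made of 38 reactions of this class, the sizes of the moves have these medians: 0.1 kcal/mol for a barrier, 0.2 kcal/mol for a gap; for eight of ten gaps the move is 0.8 kcal/mol or less; of the 61 pairs whose gap is called in electronic energy, the order in free energy is the same in 59, the reverse in none and too close to call in 2; this pair is one of those counted. Where a further pair of the class comes in, the estimate of the gap in free energy is the gap in electronic energy, to within 0.8 kcal/mol in eight cases of ten; the barriers themselves move no further in this class: 0.1 kcal/mol in the median against 0.2 kcal/mol; the 0.8 kcal/mol comes from the spread of the gaps' moves and says nothing of the error of the harmonic treatment. For this pair the gap's move is 0.3 kcal/mol: within the 0.8 kcal/mol that covers eight cases of ten; the 4-fluorophenyl member has the lower barrier in electronic energy and in free energy alike: the order holds.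

How often such an estimate holds was counted on some computed cases of the class; for further cases it may hold less often.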